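`CC[N+:3](=[CH2:4])[O-:2].COCC[C:5]#[CH:9]>>CC[N:3]1[CH2:4][CH:9]=[C:5](CCOC)[O:2]1`

`CC[N+:3](=[CH2:4])[O-:2].FC[C:5]#[CH:9]>>CC[N:3]1[CH2:4][CH:9]=[C:5](CF)[O:2]1`

Read from left to right, both reactions drawn here are of one class: each is a 1,3-dipolar cycloaddition of a nitrone to an alkyne.

Both reactions start from the same nitrone. Its nitrogen N3 carries a formal positive charge and an ethyl group; it is double-bonded to the methylene carbon C4 and single-bonded to O2, which carries a formal negative charge. Each partner is a terminal alkyne with a triple bond between C5 and C9: C9 bears a hydrogen atom, and C5 bears a methylene carbon. In both reactions two new bonds form, C4-C9 and O2-C5, and no bond breaks outright as drawn. C4-N3 drops to a single bond, and C9-C5 is drawn triple in the alkyne and double in the product. The changed group sits on the methylene carbon attached to C5, next to a reacting atom and bonded to none. In the methoxymethyl member this carbon holds a methoxymethyl group; in the fluoro member it holds a fluorine atom. Each product is a dihydroisoxazole, a five-membered ring of O2, N3, C4, C9 and C5, with the ethyl group on N3 and a double bond between C9 and C5. On C5 the methoxymethyl member's product has a methoxyethyl chain, and the fluoro member's product has a fluoromethyl group.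

No structure is optimised anew for either level: the geometries are those of B3LYP-D3(BJ)/def2-SVP; the two barriers have the same kind of zero: the separated molecules; electronic energy and the gas phase apply to every barrier here; a gap is called only where it is larger than 1.0 kcal/mol. The barriers at B3LYP-D3(BJ)/def2-SVP are 8.9 kcal/mol for the methoxymethyl member and 5.3 kcal/mol for the fluoro member; between the two lies a gap of 3.6 kcal/mol, the fluoro member being the lower. At B3LYP-D3(BJ)/def2-TZVP the calculation gives 13.5 kcal/mol for the methoxymethyl member and 9.4 kcal/mol for the fluoro member; between the two lies a gap of 4.1 kcal/mol, the fluoro member being the lower. Going from B3LYP-D3(BJ)/def2-SVP to B3LYP-D3(BJ)/def2-TZVP, the barrier of the methoxymethyl member moves by +4.6 kcal/mol, that of the fluoro member by +4.1 kcal/mol; taken as the fluoro member's barrier less the methoxymethyl member's, the gap is -3.6 kcal/mol at B3LYP-D3(BJ)/def2-SVP and -4.1 kcal/mol at B3LYP-D3(BJ)/def2-TZVP, a move of 0.5 kcal/mol. For the 266 pairs counted in this class, which 274 reactions make up, a gap moves by 0.4 kcal/mol in the median where a barrier moves by 4.9 kcal/mol (sizes alone), and by 0.8 kcal/mol or less in eight pairs of ten; 183 of the pairs have a gap that is called at B3LYP-D3(BJ)/def2-SVP: at B3LYP-D3(BJ)/def2-TZVP the order is kept in 165 of these, turned round in none and too close to call in 18; this pair is one of those counted. For a further pair of this class, take the gap at B3LYP-D3(BJ)/def2-SVP as the estimate of the gap at B3LYP-D3(BJ)/def2-TZVP, usually to within 0.8 kcal/mol; the barriers themselves move at least twice as far: 4.9 kcal/mol in the median against 0.4 kcal/mol; these numbers are on the change of level alone, not on how true either level is. Here the gap moves by 0.5 kcal/mol, which is within the allowance of 0.8 kcal/mol; the order of the two holds, with the fluoro member the lower at B3LYP-D3(BJ)/def2-SVP as at B3LYP-D3(BJ)/def2-TZVP.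

How often such an estimate holds was counted on some computed cases of the class; for further cases it may hold less often.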